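Student: How high is the barrier of this step, and how far does the number differ from level to level?

Tutor: Let us begin with the structures and the groups on the reacting atoms: `CO[C:3](=[O:2])[N-:6][N+:8]#[C:4]c1cc(F)cc(F)c1>>CO[c:3]1[o:2][c:4](-c2cc(F)cc(F)c2)[n:8][n:6]1`. C3 carries the carbonyl oxygen O2, a methoxy group and N6. C4 carries a phenyl ring with two fluorine atoms and is triply bonded to N8. N6 bears the formal negative charge and N8 the formal positive charge, and these two nitrogens are bonded to each other. The chain therefore runs from O2 through C3, N6 and N8 to C4. As drawn, the new bond C4-O2 closes this chain, C3-O2 drops to a single bond, C4-N8 drops to a double bond and N6-C3 rises to a double bond. The product has a five-membered ring of C3, O2, C4, N8 and N6, with the methoxy group on C3 and the fluorinated phenyl ring on C4. The step drawn here, read from left to right, is a ring closure of an N-acyl nitrile imine to a 1,3,4-oxadiazole. The ring closes through the carbonyl oxygen of the alkoxycarbonyl group on nitrogen, not through that group's alkoxy oxygen.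

The saddle point and the minima on both sides were optimised at B3LYP-D3(BJ)/def2-SVP, and every other level here is a single point on those structures. How high does the saddle point stand above the reactant, and how much energy does the step set free? What does each of the other levels make of these two quantities? Unless something else is named, an energy here is an electronic energy at B3LYP-D3(BJ)/def2-SVP in the gas phase and a barrier is counted from the reactant at its lowest located minimum. For the climb to the saddle point, the calculation gives a barrier of 11.4 kcal/mol in electronic energy above the reactant at its lowest located minimum at B3LYP-D3(BJ)/def2-SVP in the gas phase. For the step as a whole, there is a reaction energy that comes to -23.2 kcal/mol in electronic energy between the reactant and the product, each at its lowest located minimum at B3LYP-D3(BJ)/def2-SVP in the gas phase.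

Next comes the single point at B3LYP/def2-SVP. This one yields a barrier of 12.8 kcal/mol in electronic energy above the reactant at its lowest located minimum at B3LYP/def2-SVP//B3LYP-D3(BJ)/def2-SVP in the gas phase. Beside it stands a reaction energy that comes to -22.1 kcal/mol in electronic energy between the reactant and the product, each at its lowest located minimum at B3LYP/def2-SVP//B3LYP-D3(BJ)/def2-SVP in the gas phase. From B3LYP-D3(BJ)/def2-SVP to B3LYP/def2-SVP//B3LYP-D3(BJ)/def2-SVP the barrier, counted from the reactant at its lowest located minimum, rises by 1.4 kcal/mol; both barriers are in electronic energy in the gas phase.

Another functional and another basis set come in with PBE0-D3(BJ)/def2-TZVP. Here the saddle point has a barrier of 11.1 kcal/mol in electronic energy above the reactant at its lowest located minimum at PBE0-D3(BJ)/def2-TZVP//B3LYP-D3(BJ)/def2-SVP in the gas phase. The step as a whole has a reaction energy that comes to -27.8 kcal/mol in electronic energy between the reactant and the product, each at its lowest located minimum at PBE0-D3(BJ)/def2-TZVP//B3LYP-D3(BJ)/def2-SVP in the gas phase. From B3LYP-D3(BJ)/def2-SVP to PBE0-D3(BJ)/def2-TZVP//B3LYP-D3(BJ)/def2-SVP the barrier, counted from the reactant at its lowest located minimum, moves by 0.3 kcal/mol: the two values count as about the same; both barriers are in electronic energy in the gas phase.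

The last single point delivers a barrier of 12.8 kcal/mol in electronic energy above the reactant at its lowest located minimum at M06-2X/6-311+G(d,p)//B3LYP-D3(BJ)/def2-SVP in the gas phase. With it goes a reaction energy that comes to -29.4 kcal/mol in electronic energy between the reactant and the product, each at its lowest located minimum at M06-2X/6-311+G(d,p)//B3LYP-D3(BJ)/def2-SVP in the gas phase. From B3LYP-D3(BJ)/def2-SVP to M06-2X/6-311+G(d,p)//B3LYP-D3(BJ)/def2-SVP the barrier, counted from the reactant at its lowest located minimum, rises by 1.4 kcal/mol; both barriers are in electronic energy in the gas phase.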